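We start at the reactant end of the path, with the two partners on the board and every bond still as drawn. The step as drawn runs `O=C1CC[N+:4](=[CH2:2])[N-:9]1.CO[CH:5]=[CH2:3]>>CO[C@H:5]1[N:9]2C(=O)CC[N:4]2[CH2:2][CH2:3]1`. As drawn, from left to right, this step is a 1,3-dipolar cycloaddition of an azomethine imine to an alkene.

Let us read the left-hand partner, `[CH2:2]=[N+:4]1CCC(=O)[N-:9]1`, atom by atom. The ring of this molecule has five atoms. N4 carries the formal positive charge and a double bond out of the ring to the methylene carbon C2. N9 is joined to N4 and to the carbonyl carbon, and it carries the formal negative charge. The other partner is `[CH2:3]=[CH:5]OC`, an alkene with two different ends: C3 is the bare methylene end, while C5 bears the methoxy group and one hydrogen.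

Now we look across the arrow to `CO[C@@H:5]1[CH2:3][CH2:2][N:4]2CCC(=O)[N:9]12`. That structure holds two five-membered rings, and they share an edge. Comparing the two sides atom by atom, we see that two bonds form: C2-C3 and N9-C5. C2-N4 drops to a single bond, and C3-C5 drops to a single bond as well. The methoxy group stays on C5 throughout. The transition state on this path is exo.

We want a yardstick for the bonds and a convention for the heights, so we fix both on the board. The bond orders are of Wiberg's kind, in the IAO basis. The setting, unless another is named: electronic energy, B3LYP-D3(BJ)/def2-SVP, the gas phase, with a barrier measured from the complex of the two partners.

Our eyes go to C2-C3 and N9-C5: at 24% of the stretch of the path in which the bonds change, the electronic energy at B3LYP-D3(BJ)/def2-SVP in the gas phase is 7.7 kcal/mol above the complex of the two partners, with C2-C3 at 2.35 Å (bond order 0.22), N9-C5 at 2.54 Å (0.11).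

Where does the transition state lie? The transition state comes at 35% of the stretch of the path in which the bonds change.

How high is that saddle point? The climb to it comes out as a barrier of 8.9 kcal/mol in electronic energy above the complex of the two partners at B3LYP-D3(BJ)/def2-SVP in the gas phase. Beside it stands a barrier of 12.8 kcal/mol in electronic energy above the complex of the two partners at ωB97M-V/def2-TZVP//B3LYP-D3(BJ)/def2-SVP in the gas phase.

Which of the two forming bonds has come further at the saddle point? C2-C3 is further along than N9-C5 at the transition state.

And how far have the two come at that place? At the transition state the two forming bonds stand, on average, at 29% of their change in bond order; under 40% counts as early and over 60% as late, so it is early; the per cent of the stretch measures something else, the place on the way.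

Do the bonds change together or one after the other? Along the path N9-C5 lags behind C2-C3. Along the path the bonds change in one stage.

At what place on the way is each new bond half changed? C2-C3 is half changed at 40% of the stretch of the path in which the bonds change, and N9-C5 is half changed at 67% of that stretch.

We return to C2-C3 and N9-C5: at 75% of the stretch of the path in which the bonds change, the electronic energy at B3LYP-D3(BJ)/def2-SVP in the gas phase is 9.5 kcal/mol below the complex of the two partners, with C2-C3 at 1.58 Å (bond order 0.93), N9-C5 at 2.00 Å (0.57).

The path goes on beyond the point at 75% of that stretch: the energy there is still 25.6 kcal/mol above the minimum at the product end of the path. The calculation gives a reaction energy that comes to -35.1 kcal/mol in electronic energy between the minima at the two ends of the path at B3LYP-D3(BJ)/def2-SVP in the gas phase.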